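`C=C[C:7]#[N+:9][O-:1].CC[C:2](C)=[S:4]>>C=C[C:7]1=[N:9][O:1][C@:2](C)(CC)[S:4]1`

`C=C[C:7]#[N+:9][O-:1].C[C:2](c1ncco1)=[S:4]>>C=C[C:7]1=[N:9][O:1][C@@:2](C)(c2ncco2)[S:4]1`

Read from left to right, both reactions drawn here are of one class: each is a 1,3-dipolar cycloaddition of a nitrile oxide to a thiocarbonyl group.

Common to the ethyl member and the oxazol-2-yl member is the nitrile oxide, a chain of C7, N9 and O1 with a formal positive charge on N9, a formal negative charge on O1 and a vinyl group on C7. Its partner in each member is a thioketone, in which C2 is doubly bonded to S4 and carries a methyl group. In both members two bonds form, C7-S4 and O1-C2. S4-C2 drops to a single bond, and C7-N9, triple in the nitrile oxide, is a double bond in the product. No connection between atoms breaks. The one group that differs stands on C2 itself, an atom that gains a bond to O1. In the ethyl member it is an ethyl chain. In the oxazol-2-yl member it is a five-membered oxazole ring, joined to C2 through the ring carbon that lies between the ring oxygen and the ring nitrogen. Each product is a neutral five-membered ring of C7, N9, O1, C2 and S4, in which C2 bears four different substituents: O1, S4, the methyl group and the group that differs.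

At 1.0 kcal/mol or less a gap counts as too close to call; the kind of energy and the medium stay the same throughout: electronic energy, in the gas phase; one set of geometries, from B3LYP-D3(BJ)/def2-SVP, serves both levels; the two barriers have one kind of zero: the separated molecules.

The ethyl member's barrier stands at 5.6 kcal/mol and the oxazol-2-yl member's at 7.3 kcal/mol at M06-2X/def2-TZVP; between the two lies a gap of 1.7 kcal/mol, the ethyl member being the lower.

The ethyl member comes to a barrier of 3.2 kcal/mol at ωB97M-V/def2-TZVP, the oxazol-2-yl member to one of 4.6 kcal/mol: the ethyl member has the lower one, by 1.4 kcal/mol.

From M06-2X/def2-TZVP to ωB97M-V/def2-TZVP the ethyl member's barrier moves by -2.4 kcal/mol and the oxazol-2-yl member's by -2.7 kcal/mol; the gap, the oxazol-2-yl member's barrier less the ethyl member's, goes from +1.7 kcal/mol to +1.4 kcal/mol: a move of 0.3 kcal/mol.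

Across 50 counted pairs of 46 reactions in this class, 2.2 kcal/mol is the median size of a barrier's move and 0.3 kcal/mol that of a gap's; eight of ten gaps move by 0.7 kcal/mol or less; the order that is called at M06-2X/def2-TZVP, in 31 pairs, stands at ωB97M-V/def2-TZVP in 31, is turned round in none and is too close to call in none; the count holds this pair too.

If a further pair of this class is in question, the gap at ωB97M-V/def2-TZVP is usually found within 0.7 kcal/mol of the gap at M06-2X/def2-TZVP; against a gap's 0.3 kcal/mol, a barrier's own median move is 2.2 kcal/mol: twice as much or more; these numbers are on the change of level alone, not on how true either level is.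

Here the gap moves by 0.3 kcal/mol and so lies within the 0.7 kcal/mol that eight of ten keep; the order of the two holds, with the ethyl member the lower at M06-2X/def2-TZVP as at ωB97M-V/def2-TZVP.

How often such an estimate holds was counted on some computed cases of the class; for further cases it may hold less often.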